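Student: How high is the barrier for this loss of carbon dioxide, and what exactly does "the barrier" count?

Tutor: Let us begin with the drawing, `CS[C:2]1=[CH:6][C@H:5]2[CH:1]=[CH:7][C@:8]1(C)[O:3][C:11]2=O>>CS[c:2]1[c:8](C)[cH:7][cH:1][cH:5][cH:6]1.O=[C:11]=[O:3]`. C8 carries a methyl group and the bridge oxygen O3. Its ring neighbour C2 carries the methylthio group. C5 carries one hydrogen and is bonded to the carbonyl carbon C11. The six-membered carbon ring has double bonds at C2-C6 and C1-C7.

As drawn, from left to right, this step is a retro-Diels-Alder loss of carbon dioxide from the bicyclic adduct of a 2-pyrone and an alkyne.

As drawn, C5-C11 and C8-O3 break, and O3-C11 rises to a double bond in the departing carbon dioxide. The carbon ring stays behind as the benzene ring of `CSc1ccccc1C`.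

From the structures alone, what would one expect? The forecaster reasoned that opening the cage, forming a benzene ring and releasing carbon dioxide should make the step strongly downhill. The forecaster reasoned that C5-C11 and C8-O3 would break in one allowed pericyclic event with no high-energy intermediate. The forecaster expected the methylthio group on C2 and the methyl group on C8 to ease the barrier somewhat.

One convention comes first: unless something else is named, an energy here is an electronic energy at ωB97M-V/def2-TZVP on geometries from B3LYP-D3(BJ)/def2-SVP in the gas phase, and a barrier is counted from the reactant at its lowest located minimum. On that footing, the saddle point stands at a barrier of 19.0 kcal/mol in electronic energy above the reactant at its lowest located minimum at ωB97M-V/def2-TZVP//B3LYP-D3(BJ)/def2-SVP in the gas phase. The blind forecast of 26.0 kcal/mol for the barrier in electronic energy above the reactant at its lowest located minimum at ωB97M-V/def2-TZVP//B3LYP-D3(BJ)/def2-SVP in the gas phase was 7.0 kcal/mol too high.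

That is one number for one saddle point, and the kind of energy can be changed step by step. With zero-point energy included, the calculation has a barrier of 17.3 kcal/mol in electronic energy with zero-point energy above the reactant at its lowest located minimum at ωB97M-V/def2-TZVP//B3LYP-D3(BJ)/def2-SVP in the gas phase. Enthalpy comes next, with a barrier of 17.5 kcal/mol in enthalpy above the reactant at its lowest located minimum at ωB97M-V/def2-TZVP//B3LYP-D3(BJ)/def2-SVP in the gas phase. Free energy then brings a barrier of 16.9 kcal/mol in free energy (harmonic, 1 atm) above the reactant at its lowest located minimum at ωB97M-V/def2-TZVP//B3LYP-D3(BJ)/def2-SVP in the gas phase.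

The treatment of low modes after Grimme gives each vibration an entropy between that of a harmonic oscillator and that of a free rotor, closer to the rotor the softer the vibration, and it keeps zero-point energy and enthalpy harmonic. This treatment yields a barrier of 17.0 kcal/mol in free energy (low modes after Grimme, 1 atm) above the reactant at its lowest located minimum at ωB97M-V/def2-TZVP//B3LYP-D3(BJ)/def2-SVP in the gas phase. Changing the standard state brings a barrier of 16.9 kcal/mol in free energy (harmonic, 1 M) above the reactant at its lowest located minimum at ωB97M-V/def2-TZVP//B3LYP-D3(BJ)/def2-SVP in the gas phase. The same change under the Grimme treatment brings a barrier of 17.0 kcal/mol in free energy (low modes after Grimme, 1 M) above the reactant at its lowest located minimum at ωB97M-V/def2-TZVP//B3LYP-D3(BJ)/def2-SVP in the gas phase.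

Where does the count begin? A second zero is available here, and it yields a barrier of 19.0 kcal/mol in electronic energy above the minimum at the reactant end of the path at ωB97M-V/def2-TZVP//B3LYP-D3(BJ)/def2-SVP in the gas phase.

And where does the step lead? The path ends with a reaction energy in electronic energy between the minima at the two ends of the path at ωB97M-V/def2-TZVP//B3LYP-D3(BJ)/def2-SVP in the gas phase that comes to -44.6 kcal/mol. The geometry method shows a reaction energy in electronic energy between the minima at the two ends of the path at B3LYP-D3(BJ)/def2-SVP in the gas phase that comes to -51.4 kcal/mol. The two products give a reaction energy in electronic energy between the separate, relaxed molecules of the two sides at ωB97M-V/def2-TZVP//B3LYP-D3(BJ)/def2-SVP in the gas phase that comes to -39.9 kcal/mol. The blind forecast of -57.0 kcal/mol for the reaction energy in electronic energy between the separate, relaxed molecules of the two sides at ωB97M-V/def2-TZVP//B3LYP-D3(BJ)/def2-SVP in the gas phase was 17.1 kcal/mol too low.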